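What can I read off this step from its drawing, and what can I carry to the next step of its kind?

Begin with the groups at the reacting atoms: in `CC[N+:7](=[CH2:9])[O-:2].NC(=O)[CH:8]=[CH2:1]>>CC[N:7]1[CH2:9][CH2:1][C@@H:8](C(N)=O)[O:2]1`, an ethyl group sits on N7, next to C9 and O2, and a carbamoyl group sits on C8. The step drawn here, read from left to right, is a 1,3-dipolar cycloaddition of a nitrone to an alkene.

On the left stand two molecules. The nitrone is a chain of three atoms, C9, N7 and O2: C9 is a methylene carbon joined by a double bond to N7, which carries the formal positive charge, and O2, on a single bond to N7, carries the formal negative charge. The alkene is acrylamide: C1 is its methylene end, joined by a double bond to C8, and C8 bears one hydrogen besides the carbamoyl group. On the right stands one neutral molecule, an isoxazolidine, whose five-membered ring runs N7, C9, C1, C8, O2 and back to N7. Two bonds form: C9-C1 joins the two methylene carbons, and O2-C8 joins the oxygen to the carbon with the carbamoyl group. C9-N7 drops to a single bond, and C1-C8 drops to a single bond. The formal charges on N7 and O2 are gone from the drawing. C8 is now a stereocentre, drawn as one enantiomer, with hydrogen, the carbamoyl group, C1 and O2 around it.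

All energies are electronic energies in the gas phase; reaction energies are differences between the separate, relaxed molecules of the two sides; one set of geometries, optimised at B3LYP-D3(BJ)/def2-SVP, serves both levels. From B3LYP-D3(BJ)/def2-SVP to ωB97M-V/def2-TZVP this step's reaction energy goes from -34.3 kcal/mol to -37.3 kcal/mol, a shift of -3.0 kcal/mol. In this class, with 482 steps counted, the median shift is -3.8 kcal/mol, with eight of ten between -6.0 kcal/mol and -2.4 kcal/mol; among those counted, this step lies inside that span. Given a further step of the class, its reaction energy at B3LYP-D3(BJ)/def2-SVP less 3.8 kcal/mol stands for the one at ωB97M-V/def2-TZVP; 2.2 kcal/mol is the margin, that span's farthest reach from its median; it is the shift's spread that the margin measures: how near either level comes to the true value is another matter. On this step: -34.3 kcal/mol less 3.8 kcal/mol gives -38.1 kcal/mol; the calculation at ωB97M-V/def2-TZVP has -37.3 kcal/mol, a gap of 0.8 kcal/mol, inside the margin.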